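`[CH:6]#[N+:3][CH2-:2].CC(=O)O[CH:7]=[CH2:9]`

When the acetoxy group on C7 gives way to a cyanomethyl group, what becomes of the barrier to closing the ring? The acetoxy member is drawn as `[CH:6]#[N+:3][CH2-:2].CC(=O)O[CH:7]=[CH2:9]>>CC(=O)O[C@@H:7]1[CH:6]=[N:3][CH2:2][CH2:9]1`, and the cyanomethyl member as `[CH:6]#[N+:3][CH2-:2].N#CC[CH:7]=[CH2:9]>>N#CC[C@H:7]1[CH:6]=[N:3][CH2:2][CH2:9]1`. Both start from the partner `[CH:6]#[N+:3][CH2-:2]`, whose terminal carbon C6 and methylene carbon C2 are the two ends that take up the alkene. Two bonds form, C6-C7 and C2-C9, the N3-C6 triple bond drops to a double bond, and the C7-C9 double bond drops to a single bond. The acetoxy product `CC(=O)O[C@@H:7]1[CH:6]=[N:3][CH2:2][CH2:9]1` and the cyanomethyl product `N#CC[C@H:7]1[CH:6]=[N:3][CH2:2][CH2:9]1` each hold a five-membered ring with one nitrogen atom. The one change in the structures lies in the group on C7, an atom that gains a bond: in the acetoxy member an oxygen atom is attached there, in the cyanomethyl member a methylene carbon that carries the cyano group. C9, the other alkene carbon, bears hydrogens alone in both.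

Two questions open up at this position. How does a group placed directly on a reacting atom bear on the barrier? And does its presence show at C6-C7, the bond formed at its own carbon, or at C2-C9 as well? For the energies, unless something else is named, barriers are counted from the separated molecules and given in electronic energy, in the gas phase, at ωB97M-V/def2-TZVP//B3LYP-D3(BJ)/def2-SVP. In the calculation, going from the cyanomethyl member to the acetoxy member raises the barrier in electronic energy above the separated molecules at ωB97M-V/def2-TZVP//B3LYP-D3(BJ)/def2-SVP in the gas phase by 2.2 kcal/mol, from 5.0 kcal/mol to 7.2 kcal/mol.

What do the two transition states look like? For the bonds, the bond orders are of Wiberg's kind, in the IAO basis, at B3LYP-D3(BJ)/def2-SVP. C7 carries the group. The bond to look at is then C6-C7, and then its partner C2-C9. How far has each come in each member? The two members are about the same in the mean share of their change in bond order that the two forming bonds have made, the share of its change in bond order that C6-C7 has made, the share of its change in bond order that C2-C9 has made and the synchronicity, all at the transition state. At the transition state of the acetoxy member, C2-C9 and C6-C7 are about equally far along, and at the transition state of the cyanomethyl member, C2-C9 and C6-C7 are about equally far along. Where on the path do these structures lie? The transition state is early in both members. And where does the step end? For the two ring products, the reaction energy in electronic energy between the separate, relaxed molecules of the two sides at ωB97M-V/def2-TZVP//B3LYP-D3(BJ)/def2-SVP in the gas phase for the cyanomethyl member, -76.2 kcal/mol, and that for the acetoxy member, -76.1 kcal/mol, are about the same. Finally, the barrier in electronic energy above the separated molecules at B3LYP-D3(BJ)/def2-SVP in the gas phase for the cyanomethyl member, 2.4 kcal/mol, is lower than that for the acetoxy member, 4.8 kcal/mol.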